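Notes to self on the nitrile sulfide step. The forecaster had the structures, the bonds that change, the level, the medium and the question, and it saw no energy, no length and no charge from the calculation. So start where it started, from the drawing: `c1ccc([C:7]#[N+:2][S-:9])cc1.CO/[CH:3]=[CH:5]\C>>CO[C@@H:3]1[C:7](c2ccccc2)=[N:2][S:9][C@@H:5]1C`. The step drawn here, read from left to right, is a 1,3-dipolar cycloaddition of a nitrile sulfide to an alkene. Partner A is `[S-:9][N+:2]#[C:7]c1ccccc1`, which bears N2, C7 and S9, and partner B is `C/[CH:5]=[CH:3]\OC`, which bears C3 and C5.

Reading the labels: in partner A, C7 carries the phenyl ring and is triple-bonded to N2, and N2 carries S9, with a formal plus on N2 and a formal minus on S9. In partner B, a double bond joins C3 and C5, C3 carries the methoxy group and C5 carries the methyl group. Two bonds form, C7-C3 and S9-C5. C3-C5 drops to a single bond, and C7-N2 is drawn double on the right. The product is a five-membered ring.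

Now the forecast. The forecaster reasoned that C7-C3 should be the tighter of the two contacts at the transition state, since it should involve the smaller atom and be the shorter bond in the product. The forecaster expected S9-C5 to stay quite extended there, since that bond should be long even once formed. The forecaster argued that a reactive dipole paired with a regiochemistry less favoured electronically should put the transition state in the middle of the path. The forecaster judged that the same balance should set the height of the barrier, counted from the complex of the two partners.

On to the calculation. The path has a single stage, and its saddle point has a single imaginary frequency of 435i cm-1.

Start with the carbon-carbon contact: the optimised structure has C7-C3 measuring 2.17 Å at the transition state. The forecast of 2.22 Å for C7-C3 came out 0.05 Å too long, which counts as a hit. The closed ring has C7-C3 measuring 1.54 Å at the product end of the path.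

On the sulfur side, the same structure shows S9-C5 measuring 2.65 Å at the transition state. The forecast of 2.58 Å for S9-C5 came out 0.07 Å too short, which counts as a hit. Compare S9-C5 measuring 1.86 Å at the product end of the path.

Next, the energy of all this. What follows is free energy (low modes after Grimme, 1 M) at ωB97M-V/def2-TZVP on geometries from B3LYP-D3(BJ)/def2-SVP in the gas phase, with each barrier counted from the complex of the two partners, wherever nothing else is named. The electronic ledger of the saddle point comes ahead of the free energy. The 20.6 kcal/mol of electronic energy to distort partner A, the 9.7 kcal/mol of electronic energy to distort partner B and the electronic interaction energy of -20.1 kcal/mol between them add up to the barrier of 10.2 kcal/mol in electronic energy above the separated molecules at B3LYP-D3(BJ)/def2-SVP in the gas phase. The electronic distortion energy of partner B at B3LYP-D3(BJ)/def2-SVP in the gas phase, 9.7 kcal/mol, is smaller than that of partner A, 20.6 kcal/mol.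

For the climb itself, the calculation gives a 21.7 kcal/mol barrier at ωB97M-V/def2-TZVP//B3LYP-D3(BJ)/def2-SVP in the gas phase, in free energy (low modes after Grimme, 1 M), above the complex of the two partners. The blind forecast of 15.0 kcal/mol for the barrier in free energy (low modes after Grimme, 1 M) above the complex of the two partners at ωB97M-V/def2-TZVP//B3LYP-D3(BJ)/def2-SVP in the gas phase came out 6.7 kcal/mol too low. Closing the ring comes with a -34.5 kcal/mol reaction energy at ωB97M-V/def2-TZVP//B3LYP-D3(BJ)/def2-SVP in the gas phase, in free energy (low modes after Grimme, 1 M), between the minima at the two ends of the path.

What remains is the look of the saddle point, so on to electrons and bonds. The bond orders are of Wiberg's kind, in the IAO basis and the charges are IAO charges, at B3LYP-D3(BJ)/def2-SVP. Charge flow between the partners: partner A has taken up 0.03 e of charge at the transition state, and partner B has given up 0.03 e of charge at the transition state. S9 carries a charge of -0.10 e on S9 at the reactant end of the path and a charge of 0.02 e on S9 at the transition state. On C5 the pair is a charge of -0.19 e on C5 at the reactant end of the path and a charge of -0.14 e on C5 at the transition state.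

How far have the bonds come? The bond order of C7-C3 at the transition state, 0.32, and that of S9-C5, 0.30, are about the same. Inside the partners, the computed structure has a C7-N2 bond order of 2.12 at the transition state and a C3-C5 bond order of 1.51. As progress, C7-C3 has made 34% of its change in bond order, and S9-C5 has made 32% of its change in bond order. On average the two forming bonds stand at 33% of their change in bond order. The motion across the saddle point is worth noting too: of the stretching of the two forming bonds in the imaginary mode, C7-C3 makes up 76%. The step carries a synchronicity of 0.97 at the transition state. The blind forecast that the transition state would be central does not hold: this is an early transition state.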